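At the reactant end of the path lie the two partners, `CC/[CH:2]=[N+:7](/C)[O-:6]` and `N#CC[C:8]#[CH:3]`. The reaction as drawn runs `CC/[CH:2]=[N+:7](/C)[O-:6].N#CC[C:8]#[CH:3]>>CC[C@@H:2]1[N:7](C)[O:6][C:8](CC#N)=[CH:3]1`. As drawn, from left to right, this step is a 1,3-dipolar cycloaddition of a nitrone to an alkyne.

In the nitrone, C2 carries an ethyl group and a hydrogen and is double-bonded to N7. N7 bears a methyl group and O6, with a formal positive charge on N7 and a formal negative charge on O6. The chain C2-N7-O6 thus has C2 and O6 as its two ends. In the alkyne, C3 is the terminal carbon and keeps its hydrogen, and C8 carries the cyanomethyl group. C3 and C8 are joined by the triple bond.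

Two bonds form: C2-C3 and O6-C8. The drawn product is a ring of five atoms, made up of C2, C3, C8, O6 and N7. In that ring C2-N7 is a single bond and C3-C8 a double bond, and the formal charges on N7 and O6 are absent. The ethyl group stays on C2, the methyl group on N7 and the cyanomethyl group on C8. The bonds to these three groups stand outside the set of bonds drawn as changing. C2 now bears four different groups, so it is a stereocentre in the product as drawn.

Two conventions apply from here on: unless something else is named, barriers are counted from the complex of the two partners and given in electronic energy, in the gas phase, at B3LYP-D3(BJ)/def2-SVP; charges are IAO charges and bond orders are Wiberg bond orders in the IAO basis.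

The pairs of atoms to look at are C2 with C3 and O6 with C8. In the calculation, once 4% of the stretch of the path in which the bonds change lies behind, the electronic energy at B3LYP-D3(BJ)/def2-SVP in the gas phase has come to 10.4 kcal/mol above the complex of the two partners; C2-C3 measures 2.65 Å (bond order 0.06), O6-C8 measures 2.50 Å (0.06).

Where on this stretch does the transition state lie? The transition state is reached at 40% of the stretch of the path in which the bonds change.

How high does it stand? The climb comes out as a barrier of 17.7 kcal/mol at B3LYP-D3(BJ)/def2-SVP in the gas phase, in electronic energy, above the complex of the two partners, beside a barrier of 19.5 kcal/mol at ωB97M-V/def2-TZVP//B3LYP-D3(BJ)/def2-SVP in the gas phase, in electronic energy, above the complex of the two partners.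

How far have the two forming bonds changed at this saddle point? At the transition state the two forming bonds stand, on average, at 30% of their change in bond order; under 40% counts as early and over 60% as late, so it is early; the per cent of the stretch measures something else, the place on the way.

The path runs in one stage.

Attention returns to the pairs C2 with C3 and O6 with C8. Once 96% of the stretch of the path in which the bonds change lies behind, the electronic energy at B3LYP-D3(BJ)/def2-SVP in the gas phase has come to 26.6 kcal/mol below the complex of the two partners; C2-C3 measures 1.59 Å (bond order 0.95), O6-C8 measures 1.48 Å (0.95). The path goes on beyond the point at 96% of that stretch: the energy there is still 14.6 kcal/mol above the minimum at the product end of the path. The step has a reaction energy of -41.2 kcal/mol at B3LYP-D3(BJ)/def2-SVP in the gas phase, in electronic energy, between the minima at the two ends of the path.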